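Both paths start from the same ether, `C=CCOc1ccc(C(F)(F)C(F)(F)F)cc1`, and both end at the same ring ketone, `C=CC[C@@H]1C=C(C(F)(F)C(F)(F)F)C=CC1=O`. With the atoms labelled, the change is drawn as `FC(F)(F)C(F)(F)[c:9]1[cH:12][cH:13][c:3]([O:11][CH2:8][CH:6]=[CH2:2])[cH:10][cH:4]1>>FC(F)(F)C(F)(F)[C:9]1=[CH:12][C@@H:13]([CH2:2][CH:6]=[CH2:8])[C:3](=[O:11])[CH:10]=[CH:4]1`.

I go through that drawing the way I go through any scheme. O11 sits on ring carbon C3 and carries the allyl group through C8, with C6 and C2 as the double bond at the end of that group. C13 is the ring carbon next to C3, and C9, opposite C3 in the six-membered ring, holds the pentafluoroethyl group. The bonds that must change are plain from the two ends. C13-C2 forms and O11-C8 breaks. The allyl group lands on the ring through the carbon that was its terminal alkene end, and C8, once tied to oxygen, becomes the new terminal methylene.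

The neighbouring bonds adjust to that. C3-O11 rises to a double bond, and C8-C6 rises to a double bond. C6-C2 drops to a single bond, and C13-C3 drops to a single bond. Round the ring, C13-C12 drops to a single bond and C12-C9 rises to a double bond. C13 keeps its hydrogen and now bears the allyl group as well, which leaves it a saturated ring carbon in the product. The pentafluoroethyl group stays on C9 throughout.

Six atoms make up the ring in which the two bonds change: O11, C8, C6, C2, C13 and C3. The two paths make and break the same bonds, and they go by different names: chair and boat. On the chair path, those six atoms lie at the saddle point roughly as in the chair form of cyclohexane; on the boat path, roughly as in its boat form.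

Three questions are open. How high is the barrier on each path, counted from the same starting ether? Does the shape at the saddle point touch the energy of the overall change? And what, beyond the name, tells the two saddle points apart?

Take the energies now: energies are given in electronic energy at ωB97M-V/def2-TZVP//B3LYP-D3(BJ)/def2-SVP in the gas phase, unless something else is named, and a barrier is counted from the reactant at its lowest located minimum. Both paths join the same two structures, and in the computed energies the reaction energy in electronic energy between the separate, relaxed molecules of the two sides at ωB97M-V/def2-TZVP//B3LYP-D3(BJ)/def2-SVP in the gas phase on the chair path, 10.8 kcal/mol, and that on the boat path, 10.8 kcal/mol, are about the same. Now for the climb to each saddle point from the shared start. In the calculation, from the chair path to the boat path the barrier in electronic energy above the reactant at its lowest located minimum at ωB97M-V/def2-TZVP//B3LYP-D3(BJ)/def2-SVP in the gas phase goes up by 4.4 kcal/mol, from 40.9 kcal/mol to 45.3 kcal/mol. On those barriers, the chair path is favoured over the boat path, of the paths computed.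

Now for what separates the two saddle points, one question at a time. How the bonds stand there needs a scale: bond orders are Wiberg bond orders in the IAO basis and charges are IAO charges, at B3LYP-D3(BJ)/def2-SVP. As for position on the path, the transition state is central in both paths. Do the forming and the breaking bond move evenly, and on which path the more so? The synchronicity at the chair transition state, 0.71, is larger than that at the boat transition state, 0.65. Which of the two has come further, the breaking O11-C8 or the forming C13-C2? At the chair transition state, O11-C8 is further along than C13-C2, and at the boat transition state, O11-C8 is further along than C13-C2. How much of the bond change is done overall, and how is charge spread over the four atoms at the ends of those two bonds? The two paths are about the same in the mean share of their change in bond order that the two forming and breaking bonds have made, the charge on C13, the charge on O11, the charge on C8 and the charge on C2, all at the transition state. The two saddle points also have a second reading: the barrier in electronic energy above the reactant at its lowest located minimum at B3LYP-D3(BJ)/def2-SVP in the gas phase on the boat path, 38.0 kcal/mol, is higher than that on the chair path, 35.0 kcal/mol.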